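Start with the structures as drawn: `FC(F)[CH2:7][OH:9].COC(=O)c1ccc([CH:5]=[O:8])cc1>>FC(F)[CH:7]=[O:9].COC(=O)c1ccc([CH2:5][OH:8])cc1`. On the left, C7 carries the hydroxyl oxygen O9 and two hydrogens, one of them H7, and its other neighbour is a carbon bearing two fluorines. On the other partner, C5 is the carbonyl carbon of an aldehyde group, double-bonded to O8 and attached to a benzene ring, and an ester group stands para to it on that ring. What has to change? H7-C7 breaks and O9-H9 breaks; H7-C5 forms and H9-O8 forms. C7-O9 rises to a double bond and C5-O8 drops to a single bond. As drawn, from left to right, this step is an uncatalysed transfer of two hydrogens from an alcohol to a carbonyl group.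

A sceptic asks what any energy for this step rests on. The saddle point and the minima on both sides were optimised at B3LYP-D3(BJ)/def2-SVP, and each other level is a single point on those geometries. Here the level is B3LYP-D3(BJ)/def2-SVP in the gas phase, energies are told in electronic energy and a barrier is measured from the separated molecules, save where something else is named. Three questions are open. How high is the barrier at that level? What becomes of the number when the basis set is exchanged? What becomes of it when the functional is exchanged as well?

For the first question, the calculation arrives at a barrier of 24.4 kcal/mol at B3LYP-D3(BJ)/def2-SVP in the gas phase, in electronic energy, above the separated molecules. The step carries a reaction energy of 11.9 kcal/mol at B3LYP-D3(BJ)/def2-SVP in the gas phase, in electronic energy, between the separate, relaxed molecules of the two sides.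

Now the basis set. Keeping the functional, a single point yields a barrier of 30.0 kcal/mol at B3LYP-D3(BJ)/def2-TZVP//B3LYP-D3(BJ)/def2-SVP in the gas phase, in electronic energy, above the separated molecules. Beside that barrier stands a reaction energy of 11.4 kcal/mol at B3LYP-D3(BJ)/def2-TZVP//B3LYP-D3(BJ)/def2-SVP in the gas phase, in electronic energy, between the separate, relaxed molecules of the two sides. How large is the shift? In electronic energy in the gas phase, the change from B3LYP-D3(BJ)/def2-SVP to B3LYP-D3(BJ)/def2-TZVP//B3LYP-D3(BJ)/def2-SVP raises the barrier, counted from the separated molecules, by 5.6 kcal/mol.

Next, the basis set stays and the functional is exchanged. What does the saddle point cost at PBE0-D3(BJ)/def2-TZVP? This single point brings a barrier of 26.9 kcal/mol at PBE0-D3(BJ)/def2-TZVP//B3LYP-D3(BJ)/def2-SVP in the gas phase, in electronic energy, above the separated molecules. For the reaction, it brings a reaction energy of 11.2 kcal/mol at PBE0-D3(BJ)/def2-TZVP//B3LYP-D3(BJ)/def2-SVP in the gas phase, in electronic energy, between the separate, relaxed molecules of the two sides. And against the starting level? In electronic energy in the gas phase, the change from B3LYP-D3(BJ)/def2-SVP to PBE0-D3(BJ)/def2-TZVP//B3LYP-D3(BJ)/def2-SVP raises the barrier, counted from the separated molecules, by 2.5 kcal/mol.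

One level remains: what of M06-2X/def2-TZVP? Here the single point delivers a barrier of 33.0 kcal/mol at M06-2X/def2-TZVP//B3LYP-D3(BJ)/def2-SVP in the gas phase, in electronic energy, above the separated molecules. The step's balance comes as a reaction energy of 10.9 kcal/mol at M06-2X/def2-TZVP//B3LYP-D3(BJ)/def2-SVP in the gas phase, in electronic energy, between the separate, relaxed molecules of the two sides. The last check is the shift itself. In electronic energy in the gas phase, the change from B3LYP-D3(BJ)/def2-SVP to M06-2X/def2-TZVP//B3LYP-D3(BJ)/def2-SVP raises the barrier, counted from the separated molecules, by 8.6 kcal/mol.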